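One partner is a ketene carrying a methoxy group and a methyl group on its substituted carbon; the other is a five-membered cyclic enol ether with one ring double bond.

`CO[C:1](C)=[C:2]=O.C1C[CH:5]=[CH:4]O1>>CO[C@@:1]1(C)[C:2](=O)[C@@H:5]2CCO[C@H:4]12`

Two new bonds, C1-C4 and C2-C5, close a four-membered ring, giving a cyclobutanone joined to the oxygen ring along one edge.

As the starting point of the path, at the reactant end of the path the two partners lie side by side in one complex.

The Wiberg bond orders (IAO basis, at B3LYP-D3(BJ)/def2-SVP) of the bonds that change, each at the reactant end of the path, at the transition state and at the product end: C1-C4 0.00, 0.05, 0.94; C2-C5 0.01, 0.40, 0.94; C1-C2 1.65, 1.54, 0.90; C5-C4 1.80, 1.40, 0.96.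

C2-C5 joins the carbonyl carbon of the ketene to the alkene carbon that sits away from the ring oxygen, while C1-C4 joins the methoxy-bearing carbon to the alkene carbon next to that oxygen. In the calculation, at the transition state C2-C5, which forms, has gone through 43% of its change in bond order, the most among the bonds that form or break, and C1-C4, which forms, through 6%, the least.

C2-C5 makes up 95% of the stretching of the two forming bonds in the transition state's imaginary mode (302i cm-1): the largest share.

The IAO charges on the labelled atoms, at B3LYP-D3(BJ)/def2-SVP, in e, again at the reactant end of the path, the transition state and the product end: C1 0.00, 0.01, 0.17; C2 0.38, 0.27, 0.36; C5 -0.25, -0.19, -0.19; C4 0.06, 0.16, 0.08.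

C2 is the central ketene carbon, double-bonded as drawn to its oxygen on one side and to C1 on the other. By the computed charges, on the way to the transition state C2 has become more negative by 0.11 e: the largest such shift among the labelled atoms.

C4 is the enol ether carbon bonded directly to the ring oxygen, and it ends up as the ring-fusion carbon that still carries that oxygen. Among the same atoms, the largest shift toward positive charge among the labelled atoms on the way to the transition state is C4's: 0.10 e.

Reactant end of the path, transition state, product end: in that order, the sum of the Wiberg orders of the changing bonds that end at one atom: C2 (C2-C5 and C1-C2): 1.66, 1.94, 1.84, the transition state's the highest of the three; C4 (C1-C4 and C5-C4): 1.80, 1.45, 1.90, the transition state's the lowest of the three.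

For the ketene and the enol ether reaching this transition state, the calculation finds a barrier of 2.5 kcal/mol in electronic energy above the separated molecules at ωB97M-V/def2-TZVP//B3LYP-D3(BJ)/def2-SVP in the gas phase.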